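The bonds at stake in `C[Si](C)(C)C/[CH:4]=[CH:3]/[C:5](C)=[N+:1]=[N-:9]>>C[Si](C)(C)C[C@H:4]1[CH:3]=[C:5](C)[N:1]=[N:9]1`: C4-N9 forms, C4-C3 drops to a single bond, C3-C5 rises to a double bond and C5-N1 drops to a single bond. C4 carries the trimethylsilylmethyl group and C5 the methyl group. In `C[C:5](/[CH:3]=[CH:4]/C[Si](C)(C)C)=[N+:1]=[N-:9]`, N1 has the formal positive charge and the terminal N9 the formal negative one. The product `CC1=C[C@H](C[Si](C)(C)C)N=N1` holds a five-membered ring with two adjacent nitrogens, and both formal charges are gone. The step drawn here, read from left to right, is a 1,5-electrocyclisation of a vinyldiazo compound to a 3H-pyrazole.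

How high is the saddle point between these two structures? And once I write that height down, which height is it? What becomes of it when the bare electronic energy gives way to the other kinds of energy, and what do other levels make of the same geometries?

Before any energy, the convention for these notes: energies are given in electronic energy at ωB97M-V/def2-TZVP//B3LYP-D3(BJ)/def2-SVP in the gas phase and a barrier is counted from the reactant at its lowest located minimum, unless something else is named. The bare electronic energy is the starting line, and the calculation gives a barrier of 23.2 kcal/mol in electronic energy above the reactant at its lowest located minimum at ωB97M-V/def2-TZVP//B3LYP-D3(BJ)/def2-SVP in the gas phase.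

Now the kinds one by one, so that I stop quoting them interchangeably. With zero-point energy, the step has a barrier of 22.3 kcal/mol in electronic energy with zero-point energy above the reactant at its lowest located minimum at ωB97M-V/def2-TZVP//B3LYP-D3(BJ)/def2-SVP in the gas phase. At B3LYP-D3(BJ)/def2-SVP in the gas phase, electronic energy with zero-point energy in place of electronic energy moves the barrier, counted from the reactant at its lowest located minimum, by 0.9 kcal/mol: the two values count as about the same. In enthalpy, the saddle point sits at a barrier of 21.6 kcal/mol in enthalpy above the reactant at its lowest located minimum at ωB97M-V/def2-TZVP//B3LYP-D3(BJ)/def2-SVP in the gas phase. At B3LYP-D3(BJ)/def2-SVP in the gas phase, enthalpy in place of electronic energy lowers the barrier, counted from the reactant at its lowest located minimum, by 1.6 kcal/mol.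

Free energy comes next, and in its harmonic form the step shows a barrier of 23.7 kcal/mol in free energy (harmonic, 1 atm) above the reactant at its lowest located minimum at ωB97M-V/def2-TZVP//B3LYP-D3(BJ)/def2-SVP in the gas phase. The low-mode treatment is the other free energy on hand, with a barrier of 23.2 kcal/mol in free energy (low modes after Grimme, 1 atm) above the reactant at its lowest located minimum at ωB97M-V/def2-TZVP//B3LYP-D3(BJ)/def2-SVP in the gas phase. The standard state is the fixed concentration of a dissolved species, or the fixed pressure of a gas, to which its free energy is referred. Referred to a concentration, the harmonic free energy comes to a barrier of 23.7 kcal/mol in free energy (harmonic, 1 M) above the reactant at its lowest located minimum at ωB97M-V/def2-TZVP//B3LYP-D3(BJ)/def2-SVP in the gas phase. The low-mode version stands at a barrier of 23.2 kcal/mol in free energy (low modes after Grimme, 1 M) above the reactant at its lowest located minimum at ωB97M-V/def2-TZVP//B3LYP-D3(BJ)/def2-SVP in the gas phase.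

Next question: what happens when the structures stay put and only the level is swapped? Keeping the structures of the saddle point and of the minima on both sides as B3LYP-D3(BJ)/def2-SVP gave them, the barrier in electronic energy above the reactant at its lowest located minimum in the gas phase is 23.0 kcal/mol at B3LYP-D3(BJ)/def2-SVP, 23.2 kcal/mol at B3LYP-D3(BJ)/def2-TZVP, 25.6 kcal/mol at M06-2X/6-311+G(d,p), 23.3 kcal/mol at PBE0-D3(BJ)/def2-SVP and 23.2 kcal/mol at ωB97M-V/def2-TZVP. Each of these can also be held against the level that produced the geometries. Set against B3LYP-D3(BJ)/def2-SVP, B3LYP-D3(BJ)/def2-TZVP//B3LYP-D3(BJ)/def2-SVP moves the barrier, counted from the reactant at its lowest located minimum, by 0.2 kcal/mol: the two values count as about the same; both barriers are in electronic energy in the gas phase. Then the next one in line: set against B3LYP-D3(BJ)/def2-SVP, PBE0-D3(BJ)/def2-SVP//B3LYP-D3(BJ)/def2-SVP moves the barrier, counted from the reactant at its lowest located minimum, by 0.3 kcal/mol: the two values count as about the same; both barriers are in electronic energy in the gas phase. And the remaining one: set against B3LYP-D3(BJ)/def2-SVP, M06-2X/6-311+G(d,p)//B3LYP-D3(BJ)/def2-SVP raises the barrier, counted from the reactant at its lowest located minimum, by 2.6 kcal/mol; both barriers are in electronic energy in the gas phase.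

Where does the step lead, once the ring stands?

The step has a -8.7 kcal/mol reaction energy in electronic energy between the minima at the two ends of the path at B3LYP-D3(BJ)/def2-SVP in the gas phase. The same step carries a -16.2 kcal/mol reaction energy in electronic energy between the minima at the two ends of the path at ωB97M-V/def2-TZVP//B3LYP-D3(BJ)/def2-SVP in the gas phase.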